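The bonds to be made and broken stand in the labelled reaction: `N#Cc1ccc([C:9](/[CH:3]=[CH:7]\[CH:4]=[CH2:8])=[O:6])cc1>>N#Cc1ccc([C:9]2=[CH:3][CH:7]=[CH:4][CH2:8][O:6]2)cc1`. As drawn, from left to right, this step is a 6 pi electrocyclic ring closure. On the product side C8-O6 is new, and no pair of atoms bonded in the reactant is parted. The reactant is an open-chain dienone: C9 is a ketone carbon, double-bonded to O6 and carrying a para-cyanophenyl ring, and its chain runs through C3, C7 and C4 to the methylene carbon C8, with C3-C7 and C4-C8 drawn as double bonds and with C9 and C4 drawn cis across C3-C7. The product is a pyran, a six-membered ring of O6, C9, C3, C7, C4 and C8. In it C9-O6 drops to a single bond, C3-C9 rises to a double bond, C7-C3 drops to a single bond, C4-C7 rises to a double bond, and C8-C4 drops to a single bond. O6, a carbonyl oxygen in the reactant, is a ring oxygen bonded to C9 and C8 in the product. C8 bears two hydrogens, C3, C7 and C4 bear one each, and C9 bears none. Electronic energies in the gas phase are used throughout; by reaction energy is meant the difference between the reactant and the product, each at its lowest located minimum; both levels are run on one set of geometries, from B3LYP-D3(BJ)/def2-SVP. For this step the calculation gives a reaction energy of -1.9 kcal/mol at B3LYP-D3(BJ)/def2-SVP and of 0.2 kcal/mol at B3LYP-D3(BJ)/def2-TZVP: the reaction energy shifts by +2.1 kcal/mol; the two levels give the reaction energy opposite signs. In this class, with 178 steps counted, the median shift is +2.9 kcal/mol, with eight of ten between +2.0 kcal/mol and +3.5 kcal/mol; among those counted, this step lies inside that span. For a further step of this class, the class's rule gives that step's reaction energy at B3LYP-D3(BJ)/def2-TZVP as the one at B3LYP-D3(BJ)/def2-SVP plus 2.9 kcal/mol; 0.9 kcal/mol is the margin, as far as that span reaches from the median; the margin tells how well the one level can stand in for the other in this class, not how accurate either is. Worked on this step, -1.9 kcal/mol plus 2.9 kcal/mol makes 1.0 kcal/mol; at B3LYP-D3(BJ)/def2-TZVP the calculation gives 0.2 kcal/mol; the two values lie 0.8 kcal/mol apart, inside the margin. B3LYP-D3(BJ)/def2-TZVP puts this step's reaction energy too high: on the same geometries ωB97M-V/def2-TZVP gives -3.6 kcal/mol. In electronic energy the step is therefore downhill, not uphill.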